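I start with the drawing: `CC(=O)O/[CH:4]=[CH:5]/[CH:1]=[CH2:7].Clc1ccccc1[CH:2]=[O:3]>>CC(=O)O[C@H:4]1[CH:5]=[CH:1][CH2:7][O:3][C@H:2]1c1ccccc1Cl`. The acetoxy group sits on C4, at one end of the four-carbon chain. C5 and C1 carry only hydrogen, and C7 is a bare methylene end. C2 is the aldehyde carbon. It holds a chlorophenyl ring, with the chlorine on the ring carbon next to the point of attachment, and O3 is its carbonyl oxygen.

As drawn, from left to right, this step is a hetero-Diels-Alder reaction of a diene with a heterodienophile.

I count the bonds. C4-C2 forms and C7-O3 forms, two new bonds. C2-O3 drops to a single bond. C4-C5 drops to a single bond and C1-C7 drops to a single bond, while C5-C1 rises to a double bond. The product is a six-membered ring holding one oxygen.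

At the saddle point the reacting atoms form a ring of six atoms, and the shape is endo. The saddle point and the minima on both sides were optimised at B3LYP-D3(BJ)/def2-SVP. Every other level here is a single point on those structures. Three questions stand open. How high is the barrier at each level? What is the reaction energy at each level? How far does each barrier stand from the one at the geometry's own level?

Unless something else is named, barriers are counted from the separated molecules and given in electronic energy, in the gas phase, at B3LYP-D3(BJ)/def2-SVP. I write down a 16.6 kcal/mol barrier in electronic energy above the separated molecules at B3LYP-D3(BJ)/def2-SVP in the gas phase as my reference. Now the single points, in the order of their names. The first gives a 29.8 kcal/mol barrier in electronic energy above the separated molecules at B3LYP/6-31G(d)//B3LYP-D3(BJ)/def2-SVP in the gas phase. I move on and find a 17.2 kcal/mol barrier in electronic energy above the separated molecules at B3LYP-D3(BJ)/6-31G(d)//B3LYP-D3(BJ)/def2-SVP in the gas phase. Then comes a 20.9 kcal/mol barrier in electronic energy above the separated molecules at M06-2X/6-311+G(d,p)//B3LYP-D3(BJ)/def2-SVP in the gas phase. The next single point brings a 20.8 kcal/mol barrier in electronic energy above the separated molecules at ωB97X-D/def2-SVP//B3LYP-D3(BJ)/def2-SVP in the gas phase. I end this list with a 25.6 kcal/mol barrier in electronic energy above the separated molecules at ωB97X-D/def2-TZVP//B3LYP-D3(BJ)/def2-SVP in the gas phase.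

Now I go to the product side of the step. My reference here is a reaction energy of -23.8 kcal/mol in electronic energy between the separate, relaxed molecules of the two sides at B3LYP-D3(BJ)/def2-SVP in the gas phase. The first single point gives a reaction energy of -12.3 kcal/mol in electronic energy between the separate, relaxed molecules of the two sides at B3LYP/6-31G(d)//B3LYP-D3(BJ)/def2-SVP in the gas phase. I note a reaction energy of -23.6 kcal/mol in electronic energy between the separate, relaxed molecules of the two sides at B3LYP-D3(BJ)/6-31G(d)//B3LYP-D3(BJ)/def2-SVP in the gas phase beside it. Then comes a reaction energy of -27.3 kcal/mol in electronic energy between the separate, relaxed molecules of the two sides at M06-2X/6-311+G(d,p)//B3LYP-D3(BJ)/def2-SVP in the gas phase. The next entry is a reaction energy of -29.6 kcal/mol in electronic energy between the separate, relaxed molecules of the two sides at ωB97X-D/def2-SVP//B3LYP-D3(BJ)/def2-SVP in the gas phase. I close this list with a reaction energy of -23.3 kcal/mol in electronic energy between the separate, relaxed molecules of the two sides at ωB97X-D/def2-TZVP//B3LYP-D3(BJ)/def2-SVP in the gas phase.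

That leaves the shifts of the barrier, and I keep the same order. I begin with the first single point: in electronic energy in the gas phase, the change from B3LYP-D3(BJ)/def2-SVP to B3LYP/6-31G(d)//B3LYP-D3(BJ)/def2-SVP raises the barrier, counted from the separated molecules, by 13.2 kcal/mol. On to the next one: in electronic energy in the gas phase, the change from B3LYP-D3(BJ)/def2-SVP to B3LYP-D3(BJ)/6-31G(d)//B3LYP-D3(BJ)/def2-SVP moves the barrier, counted from the separated molecules, by 0.6 kcal/mol: the two values count as about the same. I take the one after it: in electronic energy in the gas phase, the change from B3LYP-D3(BJ)/def2-SVP to M06-2X/6-311+G(d,p)//B3LYP-D3(BJ)/def2-SVP raises the barrier, counted from the separated molecules, by 4.3 kcal/mol. Two single points remain, and here is the first: in electronic energy in the gas phase, the change from B3LYP-D3(BJ)/def2-SVP to ωB97X-D/def2-SVP//B3LYP-D3(BJ)/def2-SVP raises the barrier, counted from the separated molecules, by 4.2 kcal/mol. I finish with the other: in electronic energy in the gas phase, the change from B3LYP-D3(BJ)/def2-SVP to ωB97X-D/def2-TZVP//B3LYP-D3(BJ)/def2-SVP raises the barrier, counted from the separated molecules, by 9.0 kcal/mol.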